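Which bonds have to be made and broken in `C/[N:7]=[N+:1](\C)[N-:5]C(=O)C(F)(F)F.COC[C:2]#[CH:8]>>COC[C:2]1=[CH:8][N:5](C(=O)C(F)(F)F)[N:1](C)[N:7]1C`?

As drawn, from left to right, this step is a 1,3-dipolar cycloaddition of an azimine to an alkyne.

Two bonds form, N7-C2 and N5-C8, and you can read both off the product. What happens to the multiple bonds of the two reactants? N7-N1 drops to a single bond, and C2-C8, a triple bond on the left of the arrow, is a double bond on the right.

Now look at what each molecule brings. Take the azimine: it is an open chain of three nitrogen atoms, N7, N1 and N5. N7 is an end of that chain, carries a methyl group and has its double bond to N1. N1, in the middle, carries another methyl group and the formal positive charge. N5, at the other end, carries the formal negative charge and a trifluoroacetyl group, bound through the carbonyl carbon.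

What about the alkyne? C2 is its inner carbon and bears a methoxymethyl group, joined through the methylene carbon. C8 is the terminal carbon, with one hydrogen on it.

What do the formal charges of N1 and N5 become? The product as drawn carries none. And how many atoms does the product's ring hold? Five: C2, C8, N5, N1 and N7.

Barriers are heights above the separated molecules; the level is B3LYP-D3(BJ)/def2-SVP throughout, and the kind of energy is electronic; nothing was optimised in a solvent model: the gas-phase geometries are kept, and the energy in such a model is computed on them as they are. This step's barrier is 4.3 kcal/mol in the gas phase and 8.0 kcal/mol in a conductor-like polarizable continuum model of toluene: a change of +3.7 kcal/mol. With 406 steps of this class counted, the shift of the barrier has +2.0 kcal/mol as its median and +0.8 kcal/mol to +3.3 kcal/mol as the span of eight in ten; this step is one of the counted; it lies above that span. Where a further step of this class comes in, to get the barrier in the conductor-like model of toluene, add 2.0 kcal/mol to the one in the gas phase; the margin on that is 1.3 kcal/mol, the farthest that the span runs from its median; the margin is on the shift alone, not on how true the continuum model is; more than half of the median shift is margin here (1.3 kcal/mol of 2.0 kcal/mol): the direction carries to a further step, the size much less so. With this step's own numbers the rule reads 4.3 kcal/mol plus 2.0 kcal/mol, or 6.3 kcal/mol; the calculation in the conductor-like model of toluene gives 8.0 kcal/mol; the two lie 1.7 kcal/mol apart, outside the margin; had nothing been added, 3.7 kcal/mol would lie between the two.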